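Which bonds change in `COc1ccc(/[CH:8]=[CH:4]\[CH2:9][N:6]=[N+:7]=[N-:5])cc1>>COc1ccc([C@@H:8]([CH:4]=[CH2:9])[N:5]=[N+:7]=[N-:6])cc1`, and what does the calculation say of this step?

The bond to make is N5-C8, and the bond to break is N6-C9. The step drawn here, read from left to right, is a [3,3]-sigmatropic shift of an allylic azide (Winstein rearrangement).

Let us take the two sides in turn. On the left stands the allylic azide `COc1ccc(/[CH:8]=[CH:4]\[CH2:9][N:6]=[N+:7]=[N-:5])cc1`. C8 carries the para-methoxyphenyl ring and one hydrogen, and a double bond, drawn cis, joins it to C4. C4 bears one hydrogen and is joined to the methylene carbon C9, and C9 holds the azide group through N6. Within that group, N6 is the nitrogen bonded to carbon, N7 is the central nitrogen with the formal positive charge, and N5 is the terminal nitrogen with the formal negative charge.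

On the right stands its isomer `[CH2:9]=[CH:4][C@@H:8]([N:5]=[N+:7]=[N-:6])c1ccc(OC)cc1`. Here the azide group sits on C8 through N5, and N6 is the terminal nitrogen with the formal negative charge. C8 is a stereocentre bearing the ring, a hydrogen, N5 and C4, with one configuration drawn. C4-C8 drops to a single bond, and C9-C4 rises to a double bond, with C9 as a methylene end.

Electronic energies in the gas phase are used throughout; reaction energies are differences between the reactant and the product, each at its lowest located minimum; only the level of the energy changes: the geometries are those of B3LYP-D3(BJ)/def2-SVP. This step's reaction energy is 2.9 kcal/mol at B3LYP-D3(BJ)/def2-SVP and 0.4 kcal/mol at ωB97M-V/def2-TZVP; the shift is -2.5 kcal/mol. Among the 108 steps counted for this class, the same change of level shifts the reaction energy by -1.6 kcal/mol in the median, by -2.5 kcal/mol to -0.5 kcal/mol in eight of ten; among those counted, this step lies at the lower end of that span. With a further step of this class in hand, the class's rule gives its reaction energy at ωB97M-V/def2-TZVP as the one at B3LYP-D3(BJ)/def2-SVP less 1.6 kcal/mol, allowing 1.1 kcal/mol, as far as that span reaches from the median; what the margin covers is the shift's spread among the counted steps, not the error of either level. On this step: 2.9 kcal/mol less 1.6 kcal/mol gives 1.3 kcal/mol, where ωB97M-V/def2-TZVP gives 0.4 kcal/mol, 0.9 kcal/mol away, inside the margin.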